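Which bonds change in `C1CC1[N+:2](=[CH2:7])[O-:6].NC(=O)[CH:4]=[CH2:3]>>NC(=O)[C@H:4]1[CH2:7][N:2](C2CC2)[O:6][CH2:3]1`, and how high is the barrier of this step?

Two bonds form and two double bonds are reduced: C7-C4 forms, O6-C3 forms, C7-N2 drops to a single bond and C4-C3 drops to a single bond. Start with the reactants. The nitrone `[CH2:7]=[N+:2]([O-:6])C1CC1` carries three of the reacting atoms in a row: C7 is a methylene carbon doubly bonded to N2, and N2 is singly bonded to O6. N2 bears the formal positive charge and O6 the formal negative charge. The cyclopropyl ring is the third substituent on N2; it has no labelled atom, and none of its bonds is among those that change. Acrylamide `[CH2:3]=[CH:4]C(N)=O` brings the other two reacting atoms: C3 is the terminal methylene carbon of the double bond, and C4 is the carbon that bears the amide group.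

Which end joins which? The labels settle it: the methylene carbon C7 joins C4, and the oxygen O6 joins the terminal carbon C3. Now read around the product `NC(=O)[C@@H:4]1[CH2:3][O:6][N:2](C2CC2)[CH2:7]1`: C4 is bonded to C7, C7 to N2, N2 to O6, O6 to C3, and C3 to C4, a ring of five atoms as drawn. In this ring N2 and O6 have no formal charge, N2 keeps the cyclopropyl ring, and C4 keeps the amide group and is a stereocentre. N2 and O6 stay bonded from reactant to product, and the drawn structures show a single link between them on both sides. Every atom of both reactants ends up in the product. The transition state is endo, with the amide carbonyl group s-cis to the reacting C4-C3 double bond, and at this saddle point the reacting atoms form a ring of five atoms. How high is the barrier to it?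

Each number in a solvent rests on single points at the gas-phase geometries, in electronic energy at B3LYP-D3(BJ)/def2-SVP, and is set against the gas phase; the barrier is counted from the complex of the two partners; up to 0.5 kcal/mol counts as about the same. The calculation finds a barrier of 11.7 kcal/mol in the gas phase. The conductor-like model raises the barrier by 1.5 kcal/mol in acetonitrile and raises it by 0.8 kcal/mol in toluene. SMD raises the barrier by 1.0 kcal/mol in acetonitrile and raises it by 0.5 kcal/mol in toluene: the second counts as about the same as in the gas phase. The conductor-like model and SMD lie within 0.5 kcal/mol of each other in the barrier, for each solvent. By charge is meant the IAO charge. The labelled atoms are C7, N2 and O6 of the nitrone and C4 and C3 of acrylamide as drawn, and at them C7-C4 forms, O6-C3 forms, C7-N2 drops to a single bond and C4-C3 drops to a single bond. The labelled atoms bear 0.31 e less charge, whatever its sign, at the transition state than at the reactant end of the path. Of every 100 steps computed alike whose labelled atoms bear over 0.10 e less charge, signs aside, at the transition state, acetonitrile in the conductor-like model lowers the barrier in 31, leaves it about the same in 36 and raises it in 33: this step is one of the 33 with the higher barrier; in SMD acetonitrile raises this step's barrier.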